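`[nH]1[c:3]([cH:1]c(Cc2ccc(Cl)cc2)n1)[C:5]([NH:8][c:4]1[c:2](OC)ccc(OC)c1)=[O:6]`

A: Both sides of this step carry the same bonds: a benzene ring with a methoxy group on C2 and another across the ring from C2, an amide joined to that ring at C4 through N8, and a pyrazole ring joined to the carbonyl carbon C5 through C3. The ring carbon bonded to C1 bears a chlorobenzyl group.

B: Let us see it. `[nH]1[c:3]([cH:1]c(Cc2ccc(Cl)cc2)n1)[C:5]([NH:8][c:4]1[c:2](OC)ccc(OC)c1)=[O:6]`

A: The moving part sits in the middle of that chain. What happens here is a turn around the bond from carbon to nitrogen in an N-aryl amide.

B: C5 holds O6 and C3, while N8 holds H8 and C4. The methoxy group on C2 stands beside C4-N8, and the ring nitrogen bearing hydrogen stands beside C3. Behind both energies and geometries stands the neural network potential OrbMol v2.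

A: Which neighbour of N8 sits on the side of O6?

B: The side of O6 is held by C4 in the form it leaves and by H8 in the form it reaches.

A: How do those groups get past O6 at the top?

B: At the transition state both groups on N8 lean toward O6, one on each face of the carbonyl plane. In the form it leaves the torsion angle O6-C5-N8-H8 is about 165°, at the saddle point 70°, in the form it reaches about 10°. The torsion O6-C5-N8-C4 is about 0° in the form it leaves, -58° at the saddle point and about -160° in the form it reaches.

A: Does C5-N8 stretch during the turn?

B: C5-N8 comes to 1.45 Å at the transition state, against 1.37 Å in the form it leaves and 1.37 Å in the form it reaches.

A: Does N8 stay flat all the way?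

B: In the form it leaves the sum of the three bond angles at N8 is 359°, at the transition state about 340°, in the form it reaches 360°.

A: Does the carbonyl respond?

B: C5-O6 runs from 1.21 Å through 1.20 Å at the saddle point to 1.21 Å.

A: Do the rings on either side stay still?

B: A turn about C4-N8 comes with the motion. The departure from flat about C4-N8 passes from about 5° through about 35° at the saddle point to about 30°. The group joined through C5-C3 turns as well. At the transition state the tilt about C5-C3, counted from flat, comes to about 0°; it is about 25° in the form it leaves and about 40° in the form it reaches.

A: OrbMol v2 was built to copy ωB97M-V with def2-TZVPD.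

B: How much energy does the climb take?

A: The measure is gas-phase electronic energy, from the starting minimum, where nothing else is named.

B: The climb takes a barrier of 11.8 kcal/mol in electronic energy.

A: The path started from one initial conformer.

B: With thermal terms added, the summit carries a free energy barrier of 11.9 kcal/mol at 298 K and one atmosphere (low modes treated after Grimme).

A: Does either end lie lower?

B: The end minus the start is 0.3 kcal/mol in electronic energy, too little to call one the lower. In free energy at 298 K the end lies at 1.2 kcal/mol against the start.

A: Just one of the two paths over the top was calculated.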